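Start with the ring of five reacting atoms at the saddle point, the ring in which the bonds change, and find its atoms by their labels in the reaction as drawn: `COC(=O)[CH:7]=[N+:1]=[N-:5].NC(=O)[CH:8]=[CH2:4]>>COC(=O)[C@@H:7]1[N:1]=[N:5][CH2:4][C@H:8]1C(N)=O`. The step drawn here, read from left to right, is a 1,3-dipolar cycloaddition of a diazo compound to an alkene.

Which atoms make up that ring? C7, N1 and N5 come from the molecule on the left, C8 and C4 from the molecule on the right.

What is the molecule on the left? It is methyl diazoacetate, `COC(=O)[CH:7]=[N+:1]=[N-:5]`. Three atoms form a chain through it: C7 is double-bonded to N1, and N1 is double-bonded to N5. As drawn, N1 carries the positive formal charge and N5 the negative one. C7 bears one hydrogen and the methyl ester group, attached through its carbonyl carbon.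

And the molecule on the right? It is acrylamide, `[CH2:4]=[CH:8]C(N)=O`. You can tell the two ends of its C8-C4 double bond apart: C4 is a methylene end with two hydrogens, and C8 bears one hydrogen and the primary amide group, attached through its carbonyl carbon.

Now, which bonds change? Two bonds form, both between the two molecules. The new bond C7-C8 joins the diazo carbon to the carbon that bears the amide group, and the new bond N5-C4 joins the terminal nitrogen to the methylene end. C7-N1 drops to a single bond, and C8-C4 drops to a single bond. N1-N5 is drawn as a double bond on both sides of the arrow.

What is new in the product, `COC(=O)[C@@H:7]1[N:1]=[N:5][CH2:4][C@H:8]1C(N)=O`? It has a five-membered ring with two nitrogens side by side, and it carries no formal charges. The ester group on C7 and the amide group on C8 now stand on neighbouring ring carbons, each of which is a drawn stereocentre with one hydrogen.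

Both barriers count from the separated molecules, at B3LYP-D3(BJ)/def2-SVP, with geometries and harmonic frequencies of that level, as ideal gases at 298.15 K and 1 atm each; in this class two molecules meet at the saddle point. From electronic to Gibbs free energy a barrier adds three changes: zero-point energy, thermal enthalpy, and entropy times minus the temperature. 9.7 kcal/mol in electronic energy, 25.0 kcal/mol in free energy: a correction of +15.3 kcal/mol. The entropy term alone comes to +14.3 kcal/mol: at the saddle point two molecules move as one unit, and free motion has turned into vibration. 641 reactions of the class are counted: their median correction is +14.4 kcal/mol, and four of five run from +13.4 kcal/mol to +15.5 kcal/mol; here it lies inside that range. A margin of 1.1 kcal/mol around the electronic barrier plus 14.4 kcal/mol took in at least four in five of these reactions: keep it for a further reaction. For this reaction the sum is 24.1 kcal/mol, the computed barrier 25.0 kcal/mol: a gap of 0.9 kcal/mol, inside the margin.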